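`O=C(C(F)(F)F)[C@@H:8]1[CH2:3][C@@H:4]2[CH:10]=[CH:9][C@H:2]1[CH:1]=[CH:5]2>>O=C(C(F)(F)F)[CH:8]=[CH2:3].[cH:4]1[cH:10][cH:9][cH:2][cH:1][cH:5]1`

`N#Cc1cccc([C@H:8]2[CH2:3][C@@H:4]3[CH:10]=[CH:9][C@H:2]2[CH:1]=[CH:5]3)c1>>N#Cc1cccc([CH:8]=[CH2:3])c1.[cH:4]1[cH:10][cH:9][cH:2][cH:1][cH:5]1`

Read from left to right, both reactions drawn here are of one class: each is a retro-Diels-Alder loss of an alkene from a bicyclooctadiene to an arene.

What stays the same in the trifluoroacetyl member and the 3-cyanophenyl member is the reacting skeleton and its labels. In each molecule C2 and C4 are the bridgehead carbons, and three bridges of two carbons join them: C9 and C10, carrying a double bond; C1 and C5, carrying a second double bond; and C8 and C3, saturated. C3 is a methylene carbon, and C8 bears one hydrogen and one substituent. Read from left to right, the drawing has two bonds breaking, C4-C3 and C2-C8, and no new bond joining atoms that were apart. C8-C3 rises to a double bond. The six carbons C4, C10, C9, C2, C1 and C5 remain in one ring, drawn as benzene, `c1ccccc1`, on the product side of both reactions.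

The one change is the group on C8, an atom that loses a bond in the reaction. In the trifluoroacetyl member C8 carries a carbonyl carbon, which bears the oxygen and a trifluoromethyl group. In the 3-cyanophenyl member C8 carries a benzene ring with a cyano group meta to the point of attachment. Each group stays on C8 and ends up in the alkene: `C=CC(=O)C(F)(F)F` from the trifluoroacetyl member and `C=Cc1cccc(C#N)c1` from the 3-cyanophenyl member.

Each structure is the one optimised in the gas phase, with the solvent model added by a single-point calculation; two barriers that lie 1.0 kcal/mol or less apart count as too close to call; the kind of energy and the level stay the same throughout: electronic energy, at B3LYP-D3(BJ)/def2-SVP; both members' barriers are counted from the reactant at its lowest located minimum.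

For the trifluoroacetyl member the barrier in the gas phase is 18.2 kcal/mol, for the 3-cyanophenyl member it is 23.4 kcal/mol: the trifluoroacetyl member has the lower barrier, by 5.2 kcal/mol.

In a conductor-like polarizable continuum model of acetonitrile, the trifluoroacetyl member has a barrier of 16.2 kcal/mol and the 3-cyanophenyl member one of 22.6 kcal/mol: the two lie 6.4 kcal/mol apart, and the trifluoroacetyl member has the lower barrier.

With the change of medium the trifluoroacetyl member's barrier moves by -2.0 kcal/mol and the 3-cyanophenyl member's by -0.8 kcal/mol; taken as the 3-cyanophenyl member's barrier less the trifluoroacetyl member's, the gap is +5.2 kcal/mol in the gas phase and +6.4 kcal/mol in the conductor-like model of acetonitrile, a move of 1.2 kcal/mol.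

Taking the counted pairs of the class together, 130 pairs of 110 reactions, by size, the median move is 0.6 kcal/mol for a barrier and 0.3 kcal/mol for a gap, and eight gaps of ten move by 0.8 kcal/mol or less; 61 of the pairs have a gap that is called in the gas phase: in the conductor-like model of acetonitrile the order is kept in 59 of these, turned round in none and too close to call in 2; this pair is among those counted.

If a further pair of this class is in question, what the gap is in the gas phase serves as the estimate in the conductor-like model of acetonitrile, and eight of ten stay within 0.8 kcal/mol of that; a single barrier is another matter: its median move, 0.6 kcal/mol, is at least twice the gap's, 0.3 kcal/mol; how true the continuum model is lies outside these numbers.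

The gap of this pair moves by 1.2 kcal/mol, which lies beyond the 0.8 kcal/mol that covers eight cases of ten; the trifluoroacetyl member has the lower barrier in the gas phase and in the conductor-like model of acetonitrile alike: the order holds.

How often such an estimate holds was counted on some computed cases of the class; for further cases it may hold less often.

Outside that comparison, on the same geometries, the more reliable ωB97M-V/def2-TZVP gives gas-phase barriers of 26.8 kcal/mol for the trifluoroacetyl member and 31.7 kcal/mol for the 3-cyanophenyl member.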